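The reactant side holds two molecules, `C=[C:8]=[O:6]` and `C[C:7](C)=[CH:1]N`: a ketene, with a terminal methylene group on a carbonyl carbon, and an enamine whose double bond carries two methyl groups at one end and the amino group at the other. The product `C=[C:8]1[O:6][CH:1](N)[C:7]1(C)C` is a four-membered ring with one oxygen. C7-C8 forms and C1-O6 forms. In the calculation, the reactant end of the path is one complex in which the two partners lie side by side.

In e, and in the order reactant end of the path, transition state, product end, the labelled atoms bear these IAO charges, at B3LYP-D3(BJ)/def2-SVP: C7 -0.06, -0.02, 0.01; C1 -0.05, 0.20, 0.19; O6 -0.30, -0.62, -0.40; C8 0.43, 0.26, 0.21.

O6 is the ketene oxygen, doubly bonded to C8 in the drawing and a ring member in the product; of the three places it is at the transition state that O6 is most negative: by 0.32 e against the reactant end of the path, by 0.22 e against the product end. C1 is the enamine carbon that bears the amino group and a hydrogen, and the largest shift toward positive charge among the labelled atoms on the way to the transition state is C1's: 0.25 e. Taken together, the labelled atoms bear more charge, whatever its sign, at the transition state than at either end of the path.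

Again reactant end, transition state, product end of the path: the Wiberg orders (IAO basis, at B3LYP-D3(BJ)/def2-SVP) of the bonds that change: C7-C8 0.02, 0.76, 0.97; C1-O6 0.00, 0.11, 0.84; C7-C1 1.74, 1.07, 0.94; C8-O6 2.02, 1.39, 1.05.

C7-C8 joins the dimethyl-substituted carbon of the enamine to the central carbon of the ketene, while C1-O6 closes the ring of four reacting atoms on the opposite side; at the transition state C7-C8, which forms, has gone through 78% of its change in bond order, the most among the bonds that form or break, and C1-O6, which forms, through 12%, the least.

Reactant end of the path, transition state, product end: in that order, the sum of the Wiberg orders of the changing bonds that end at one atom: O6 (C1-O6 and C8-O6): 2.02, 1.50, 1.89, the transition state's the lowest of the three; C1 (C1-O6 and C7-C1): 1.74, 1.18, 1.78, the transition state's the lowest of the three.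

Of every 100 labelled atoms, in the steps computed for this set as this one was, that have two or more changing bonds and are more negative at the transition state than at either end of the path, the sum of these bonds' orders is lowest at the transition state, by 0.10 or more against both ends, in 95, neither lowest nor highest by that much in 5, and highest in 0; O6 is one of the 95 with the lowest sum at the transition state.

For the passage of ketene and enamine over this four-membered saddle point the computation yields a barrier in electronic energy above the separated molecules at ωB97M-V/def2-TZVP//B3LYP-D3(BJ)/def2-SVP in the gas phase that comes to 18.6 kcal/mol.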